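Look with me at this reaction: `N#C[C:7]1(C#N)[CH2:3][N:6]1c1ccc(-c2ccc(F)cc2)cc1>>N#C[C-:7](C#N)[N+:6](c1ccc(-c2ccc(F)cc2)cc1)=[CH2:3]`. What sits on the reacting atoms? C7 carries two cyano groups, and its other two bonds are the ring bonds to C3 and N6. C3 is a plain methylene carbon with two hydrogens. N6 carries the aryl group: a phenyl ring joined at its para position to a second phenyl ring, and that second ring has a fluorine para to the link. On the left, then, you have a three-membered ring of one nitrogen and two carbons.

Which bond goes? Compare the two sides atom by atom. On the left, C7 is bonded to C3. On the right, that bond is absent, and C3 is joined to N6 alone among the heavy atoms. So C7-C3 breaks. Notice what this means for the ring: it loses its carbon-carbon bond, and the nitrogen keeps both of its bonds to these carbons.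

Does any new bond form? No atom finds a new partner. Instead, N6-C3 rises to a double bond in the product as drawn, and the nitrogen stays joined to the carbon with the cyano groups by a single bond.

What about formal charges? The reactant has none. The product carries a formal positive charge on N6 and a formal negative charge on C7, the carbon with the two cyano groups, and the molecule as a whole stays neutral. The three atoms now form an open chain, with the methylene group at one end and the dicyano carbon at the other. The two phenyl rings and the fluorine are drawn the same on both sides.

Now, how high is the pass between these two structures?

No structure was relaxed in a solvent: each number there rests on single points at the gas-phase geometries and is set against the gas phase; energies are electronic, at B3LYP-D3(BJ)/def2-SVP, the barrier counted from the minimum at the reactant end of the path; 0.5 kcal/mol or less counts as about the same. The calculation finds a barrier of 24.3 kcal/mol in the gas phase for this ring opening. Acetonitrile lowers the barrier by 2.0 kcal/mol in the conductor-like model and lowers it by 1.8 kcal/mol in SMD. Toluene lowers the barrier by 0.9 kcal/mol in the conductor-like model and lowers it by 1.2 kcal/mol in SMD. In the conductor-like model the barrier comes out 1.1 kcal/mol lower in acetonitrile than in toluene. The charges are IAO charges. The labelled atoms are C7, the ring carbon with the two cyano groups, C3, the ring methylene carbon, and N6, the ring nitrogen with the aryl group; at them C7-C3 breaks and N6-C3 rises to a double bond. At the transition state the labelled atoms bear 0.14 e less charge, signs aside, than at the reactant end of the path. Take 100 steps computed alike whose labelled atoms bear over 0.10 e less charge, signs aside, at the transition state: acetonitrile in the conductor-like model lowers the barrier in 31 of them, leaves it about the same in 35 and raises it in 34; this step is among the 31 with the lower barrier; in SMD acetonitrile lowers this step's barrier. With the geometries unchanged, a better level, ωB97M-V/def2-TZVP, gives this step a gas-phase barrier of 32.4 kcal/mol.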